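Student: How do I size up a methoxy shift like this one when all I have is the drawn structures?

Let us set the problem properly. The reaction is `C/C=[C:3](\[O:4]C)[CH:9]=[CH2:5]>>CC=[C:3]=[CH:9][CH2:5][O:4]C`. The convention for the answer: the level is B3LYP-D3/TZVP in the gas phase and the energies are given in electronic energy, unless something else is named; a barrier is counted from the reactant as the data set optimised it on its own. The saddle point and the energies, at B3LYP-D3/TZVP, come from the RGD1 data set, which assigned the saddle point to this reaction with a trained classifier and reports no path followed from it at a DFT level; ours, on the data set's geometries, are the bond orders and charges, at B3LYP-D3(BJ)/def2-SVP. What is the barrier, and where between reactant and product does the transition state lie?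

Begin with what the drawing shows. In the reactant O4 carries a methyl group and is bonded to C3, a doubly bonded carbon that also bears the vinyl group made of C9 and C5. In the product O4 is bonded to C5, which has become a methylene carbon, and C3 stands in the middle of two cumulated double bonds. So O4-C3 breaks and C5-O4 forms. Between the two, C5-C9 drops to a single bond and C9-C3 rises to a double bond. The four atoms C3, C9, C5 and O4 close a ring of four at the saddle point, and the product is one molecule.

Now the question of cost. The forecaster reasoned that a shift of an oxygen group over a four-membered ring is disfavoured by symmetry in its closed-shell form. It reasoned that the saddle point would have to take on charge separation, with the methoxy group expected to be partly negative and the carbon frame partly positive, or else some open-shell character. The forecaster concluded that the barrier should lie above what ordinary sigmatropic shifts with six electrons cost. For the geometry, the forecaster pictured the new bond to oxygen as fairly short, and it thought that the breaking one would be stretched beyond a normal single bond while remaining within bonding distance.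

For the climb the calculation gives a 76.9 kcal/mol barrier in electronic energy at B3LYP-D3/TZVP in the gas phase (above the reactant as the data set optimised it on its own). On the barrier: the blind forecast of 55.0 kcal/mol for the barrier in electronic energy at B3LYP-D3/TZVP in the gas phase (above the reactant as the data set optimised it on its own) was 21.9 kcal/mol too low.

The two sides are set against each other next. The calculation gives a reaction energy in electronic energy at B3LYP-D3/TZVP in the gas phase (between the molecules of the two sides, each as the data set optimised it on its own) that comes to 15.4 kcal/mol. For the way back it gives a reverse barrier of 61.5 kcal/mol in electronic energy at B3LYP-D3/TZVP in the gas phase (above the product as the data set optimised it on its own).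

Then the geometry of the four-membered ring. The saddle point shows 2.09 Å for C5-O4 and 2.10 Å for O4-C3 at the transition state. On the forming bond: the forecast of 1.95 Å for C5-O4 was 0.14 Å too short, which counts as a hit. On the breaking bond: the forecast of 2.00 Å for O4-C3 was 0.10 Å too short, which counts as a hit.

How far has each bond come? A word on the measures: the charges are IAO charges and the bond orders are of Wiberg's kind, in the IAO basis, at B3LYP-D3(BJ)/def2-SVP on the data set's geometries. The oxygen has a C5-O4 bond order of 0.43 at the transition state and an O4-C3 bond order of 0.39. The carbon frame shows a C5-C9 bond order of 1.42 and a C9-C3 bond order of 1.44. As shares of the change: C5-O4 has made 44% of its change in bond order, and O4-C3 has made 61% of its change in bond order. On the two oxygen bonds: O4-C3 is further along than C5-O4 at the transition state. On average, the two forming and breaking bonds have made 53% of their change in bond order on average at the transition state.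

How is the charge spread? The calculation puts a charge of -0.49 e on O4, alongside a charge of 0.17 e on C3 and a charge of -0.10 e on C5.

Answer: a barrier of 76.9 kcal/mol in electronic energy at B3LYP-D3/TZVP in the gas phase (above the reactant as the data set optimised it on its own); a central transition state.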